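Look at this step: `Cc1ccc(-n2c(=S)oc3cc[c:5]([Br:2])cc3c2=S)cc1.[Cu:1]<-1(<-[NH:3](C)CC[NH]1C)[N:4]1CCCC1=[O:6]>>[Cu:1]<-1([c:5]2ccc3c(c(=S)n(-c4ccc(cc4)C)c(o3)=S)c2)([N:4]2CCCC2=[O:6])([Br:2])<-[NH:3](C)CC[NH]1C`. You begin at the methyl group, which sits on a benzene ring. That ring is bonded to the nitrogen of a six-membered ring holding an oxygen and two thiocarbonyl groups. This ring is fused to a second benzene ring, and there you find C5 carrying Br2. Now cross over to the metal. What sits on Cu1? The ligands of Cu1 at the start include dimethylethylenediamine and a deprotonated pyrrolidinone. In the five-membered ring, N4 is bonded to the carbon that carries O6, and H3 sits on an amine nitrogen of the diamine. The origin of both energies and geometries is OrbMol v2, which is a neural network potential. Keep those labels in view as you read on. What kind of step is this? What happens here is the cleavage of an aryl-halogen bond at a neutral copper complex, an oxidative addition. At the start the two molecules lie together as one complex, and the aryl halide is not yet bound to Cu1 at the start, and its approach is part of the climb. This is one step of the cycle, from a complex taken as already formed. As drawn, Cu1-C5 and Cu1-Br2 form while C5-Br2 breaks.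

The forecaster was given the structures, the type of step, the method and a remark on the start, and no number. The forecaster took the copper as a low-valent centre made fairly electron-rich by the anionic N4 and the amine donors, with the amide as the main push toward the antibonding orbital of C5-Br2, though O6 drew off part of that charge. The thiocarbonyl groups on the fused ring looked strongly accepting, which placed that antibonding orbital low and made C5 electrophilic, and the forecaster therefore put the barrier under that of a plain bromoarene. Copper's reluctance to give up further electrons still kept the barrier substantial, and bromide was judged harder to cleave than iodide. The product looked like a crowded high-valent species with strained ligands, whose new bonds to Cu1 would not fully repay the lost C5-Br2 bond and the lost stacking contact, and the step was taken as uphill. From that uphill step the forecaster reasoned toward a rather late saddle point shared by Cu1, C5 and Br2, with Cu1-C5 already near its final length and C5-Br2 well stretched.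

Now turn to the calculation itself. OrbMol v2 was fitted to ωB97M-V/def2-TZVPD; a small network trained at this level on like steps corrected its electronic energies. All three points were computed with paired spins, as a singlet. Numbers mean gas-phase electronic energy, counted from the first minimum. The step carries a barrier that comes to 18.1 kcal/mol. One conformer and arrangement of the partners was followed, and a lower one is not ruled out. Counted from the start, the final form is 7.1 kcal/mol higher, which leaves a return barrier of 11.0 kcal/mol. How did the forecast fare on energy? For the barrier the guess came to 26.0 kcal/mol, 7.9 kcal/mol too high, and for the end minus the start the guess was 11.0 kcal/mol, 3.9 kcal/mol too high.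

How does the metal take hold of the arene? C5-Br2 is 1.90 Å at the outset, 2.24 Å at the top and 3.06 Å at the finish. Cu1-C5 is 2.04 Å at the top and 1.90 Å at the finish, and Cu1-Br2 is 2.39 Å at the top and 2.36 Å at the finish. The angle C5-Cu1-Br2 moves from 60° at the top to 91° at the finish, and the angle N4-Cu1-C5 goes from 97° at the top to 82° at the finish. Cu1-N4 goes from 1.97 Å at the top to 1.89 Å at the finish. At the outset H3···O6 is 1.9 Å, at the top 1.9 Å, at the finish 2.0 Å. And the forecast geometry? The guess of 1.99 Å for Cu1-C5 at the saddle turned out 0.05 Å too short, and on C5-Br2 in the transition state the forecaster gave 2.20 Å, which is 0.04 Å too short. At the end of this step one nitrogen of the chelating ligand is held only loosely by copper.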